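`C/[C:11]([CH:4]=[CH2:3])=[CH:7]/[CH:8]=[CH:10]\[CH3:2]>>C[C:11](=[CH:4]/[CH3:3])/[CH:7]=[CH:8]\[CH:10]=[CH2:2]`

`CCOC(=O)/[C:11]([CH:4]=[CH2:3])=[CH:7]/[CH:8]=[CH:10]\[CH3:2]>>CCOC(=O)[C:11](=[CH:4]/[CH3:3])/[CH:7]=[CH:8]\[CH:10]=[CH2:2]`

As drawn, from left to right, either reaction is a [1,7]-sigmatropic hydrogen shift.

The single change between the two structures is the group on C11: the methyl member carries a methyl group there, the ethoxycarbonyl member an ethoxycarbonyl group, joined to C11 through its carbonyl carbon. Everything else in the two reactants is the same. Each reactant is an open-chain conjugated triene whose seven-carbon backbone runs C3, C4, C11, C7, C8, C10, C2. C3 is a methylene end, and C2 is a terminal carbon with three hydrogens, one of them H2. The drawn double bonds are C4-C3, C7-C11 and C10-C8. In both members H2 passes from one end of the backbone to the other: H2-C2 breaks and H2-C3 forms. Along the backbone, C2-C10, C8-C7 and C11-C4 each rise to a double bond, while C10-C8, C7-C11 and C4-C3 each drop to a single bond. C11 stands next to neither C3 nor C2: C4 lies between C11 and C3, and C7, C8 and C10 lie between C11 and C2. The product of each member is again an open-chain conjugated triene on the same backbone, now with C2 as the methylene end and C3 as the terminal carbon with three hydrogens.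

At 1.0 kcal/mol or less a gap counts as too close to call; the geometries come from B3LYP-D3(BJ)/def2-SVP for both kinds of energy, the harmonic frequencies from the same level; the numbers compared are barriers at B3LYP-D3(BJ)/def2-SVP in the gas phase; a barrier means, for both members, the height above the reactant at its lowest located minimum; to get the zero-point-corrected energy, the harmonic vibrations' zero-point energy is added to the electronic energy. In electronic energy the calculation gives 24.3 kcal/mol for the methyl member and 20.7 kcal/mol for the ethoxycarbonyl member; the gap is 3.6 kcal/mol, and the lower barrier is the ethoxycarbonyl member's. The methyl member comes to a barrier of 21.7 kcal/mol in the zero-point-corrected energy, the ethoxycarbonyl member to one of 18.3 kcal/mol: the ethoxycarbonyl member has the lower barrier, by 3.4 kcal/mol. The methyl member's barrier moves by -2.6 kcal/mol from electronic energy to the zero-point-corrected energy, the ethoxycarbonyl member's by -2.4 kcal/mol; taken as the ethoxycarbonyl member's barrier less the methyl member's, the gap is -3.6 kcal/mol in electronic energy and -3.4 kcal/mol in the zero-point-corrected energy, a move of 0.2 kcal/mol. Taking the counted pairs of the class together, 165 pairs of 68 reactions, 2.6 kcal/mol is the median size of a barrier's move and 0.1 kcal/mol that of a gap's; eight of ten gaps move by 0.2 kcal/mol or less; of the 103 pairs whose gap is called in electronic energy, the order in the zero-point-corrected energy is the same in 98, the reverse in none and too close to call in 5; this pair is among those counted. For a further pair of this class, the gap in electronic energy stands for the gap in the zero-point-corrected energy, give or take 0.2 kcal/mol in eight cases of ten; a single barrier is another matter: its median move, 2.6 kcal/mol, is at least twice the gap's, 0.1 kcal/mol; what is counted is what the change of the kind of energy does to a pair's gap, not the error of the harmonic treatment. Here the gap moves by 0.2 kcal/mol, which is within the allowance of 0.2 kcal/mol; the pair's order holds: the ethoxycarbonyl member has the lower barrier in electronic energy and in the zero-point-corrected energy.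

How often such an estimate holds was counted on some computed cases of the class; for further cases it may hold less often.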